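Start at the reactant end of the path, before any bond has started to change, with the two molecules as drawn: `CC(=O)[C:6]#[N+:7][S-:8].CC[C:3]#[C:4]C(=O)OC>>CC[c:3]1[c:6](C(C)=O)[n:7][s:8][c:4]1C(=O)OC`. The step drawn here, read from left to right, is a 1,3-dipolar cycloaddition of a nitrile sulfide to an alkyne.

The nitrile sulfide is `CC(=O)[C:6]#[N+:7][S-:8]`. Read along its chain, it runs from an acetyl group to C6, then to N7, then to S8. C6 and N7 are joined by a triple bond. N7 carries a formal plus charge, and S8, at the end of the chain, carries a formal minus charge. The only substituent on these three atoms is the acetyl group on C6, bonded through its carbonyl carbon, so a ketone stands right next to one reacting carbon. N7 and S8 bear no group at all.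

The alkyne is `CC[C:3]#[C:4]C(=O)OC`. Its triple bond lies between C3 and C4, and neither carbon has a hydrogen. C3 bears an ethyl group. C4 bears a methyl ester group, bonded through the ester carbonyl carbon, so the two ends of the alkyne carry different groups.

Two bonds form in this step. C6-C3 joins the acetyl-bearing carbon of the nitrile sulfide to the ethyl-bearing carbon of the alkyne. S8-C4 joins the sulfur to the ester-bearing carbon. No bond breaks outright as drawn. C6-N7 and C3-C4 are triple bonds on the left of the arrow and ring bonds on the right, and the nitrogen-sulfur bond of the nitrile sulfide is carried over into the product.

The product is `CC[c:3]1[c:6](C(C)=O)[n:7][s:8][c:4]1C(=O)OC`, an isothiazole with no formal charges left. Its five-membered ring runs C3, C6, N7, S8, C4 and back to C3, with sulfur and nitrogen as neighbours. The ethyl group stays on C3, the acetyl group on C6 and the ester group on C4. The acetyl and ethyl groups thus end up on adjacent ring carbons, and the ester group stands on the ring carbon bonded to sulfur. Along the path from the reactants to this ring, C6-C3 and S8-C4 are the two bonds to watch.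

Counted from the complex of the two partners, the energies are electronic, at B3LYP-D3(BJ)/def2-SVP in the gas phase; how far a bond has come is measured by the share made of its change in Wiberg bond order from end to end of the path. The barrier comes to 16.3 kcal/mol, the reaction energy to -76.0 kcal/mol. The saddle point has C6-C3 at 2.50 Å (bond order 0.17) and S8-C4 at 2.67 Å (bond order 0.18). At the saddle point the two forming bonds have come 15% of their way on the mean; its class, 205 steps computed alike, has a median of 18%, with eight of ten from 16% to 20%: this step lies at the lower edge of that span, within a point of its end. These steps split at their median reaction energy, -75.4 kcal/mol: the more downhill half has its saddle points at a median of 17%, the other half at 19%: in this class the bonds have come less far at the saddle points of the more downhill steps; this step is of the more downhill half. Taken class by class, 87 classes computed alike: the classes' saddle points lie at a median of 27% in the third with the most downhill median reaction energies (-107.9 kcal/mol to -31.5 kcal/mol), 39% in the middle third, 51% in the third at the uphill end (-9.5 kcal/mol to +39.7 kcal/mol); this step's class, at -75.4 kcal/mol, belongs to the first third; for related steps textbooks know this direction, the more downhill the earlier the saddle point, as the Hammond postulate. On a next step of this step's class allow for 2 points to either side of the class's median: eight of ten or more of its steps lie within that; less far the more downhill that next step is. This step's reaction energy is better taken from ωB97M-V/def2-TZVP, which on the same geometries gives -85.6 kcal/mol. At ωB97M-V/def2-TZVP the median reaction energy for this step's class would be about -83 kcal/mol in place of -75.4 kcal/mol.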